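`C[C:7]1=[C:3](c2ccncc2)[CH2:5][N:1]=[N:6][CH2:4]1`

On the ring as drawn, C3 bears a pyridyl group, joined through the carbon para to the pyridine nitrogen, and C7 bears a methyl group. Their ring neighbours C5 and C4 are methylene carbons, and each of these is bonded to one nitrogen. The step as drawn is `C[C:7]1=[C:3](c2ccncc2)[CH2:5][N:1]=[N:6][CH2:4]1>>C[C:7]([C:3](c1ccncc1)=[CH2:5])=[CH2:4].[N:1]#[N:6]`.

As drawn, from left to right, this step is a retro-Diels-Alder loss of dinitrogen from a 3,6-dihydropyridazine to a diene.

What is the molecule on the left? The reactant `C[C:7]1=[C:3](c2ccncc2)[CH2:5][N:1]=[N:6][CH2:4]1` is a six-membered ring of C7, C3, C5, N1, N6 and C4, with one double bond between the two nitrogens and one between C7 and C3.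

What stands on the right? There are two separate molecules. The diene `[CH2:4]=[C:7](C)[C:3](=[CH2:5])c1ccncc1` is an open chain in which C5 is a terminal methylene on C3 and C4 is a terminal methylene on C7. The other molecule is dinitrogen, `[N:1]#[N:6]`, made up of N1 and N6.

Which bonds are gone? C5-N1 breaks and C4-N6 breaks, which opens the ring and releases the two nitrogens as one molecule.

Which bonds are new? C5-C3 rises to a double bond, and C7-C4 rises to a double bond. N6-N1 rises to a triple bond, and C3-C7 drops to a single bond.

One set of geometries, optimised at B3LYP-D3(BJ)/def2-SVP, serves both levels; electronic energies in the gas phase are used throughout; each reaction energy is taken between the separate, relaxed molecules of the two sides. For this step the calculation gives a reaction energy of -32.6 kcal/mol at B3LYP/def2-SVP and of -28.9 kcal/mol at B3LYP-D3(BJ)/def2-SVP: a shift of +3.7 kcal/mol. Within the class, over 345 counted steps, the median shift is +3.9 kcal/mol, with eight of ten between +3.3 kcal/mol and +5.6 kcal/mol; this step is among those counted and lies inside that span. Given a further step of the class, the class's rule gives its reaction energy at B3LYP-D3(BJ)/def2-SVP as the one at B3LYP/def2-SVP plus 3.9 kcal/mol, with a margin of 1.7 kcal/mol, as far as that span reaches from the median; the margin tells how well the one level can stand in for the other in this class, not how accurate either is. This step by the rule: -32.6 kcal/mol plus 3.9 kcal/mol comes to -28.7 kcal/mol, where B3LYP-D3(BJ)/def2-SVP gives -28.9 kcal/mol; the difference, 0.2 kcal/mol, is inside the margin. With the geometries unchanged, a better level, ωB97M-V/def2-TZVP, gives this step a reaction energy of -34.7 kcal/mol.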